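The forecaster could see the two drawn reactants, the drawn product, the list of bonds that change and the shape asked for; the forecaster could see no energy, no length and no bond order from the calculation. The reaction is `FC(F)(F)/[CH:3]=[CH:1]/[CH:9]=[CH2:5].O=C[CH:7]=[CH2:6]>>O=C[C@H:7]1[CH2:5][CH:9]=[CH:1][C@@H:3](C(F)(F)F)[CH2:6]1`. For the names used below, partner A is `[CH2:5]=[CH:9]/[CH:1]=[CH:3]/C(F)(F)F`, which bears C1, C3, C5 and C9, and partner B is `[CH2:6]=[CH:7]C=O`, which bears C6 and C7. Read off the drawings, the four-carbon chain of partner A runs from C3, which bears the trifluoromethyl group, through C1 and C9 to the methylene end C5. In partner B the carbon C7 bears the formyl group and C6 is a methylene end. Two new bonds are needed: C5-C7 forms and C3-C6 forms. The reacting atoms make a ring of six atoms at the transition state, which is endo, with the formyl group s-cis to the C7-C6 double bond. In the product C9-C1 rises to a double bond. C5-C9 drops to a single bond, C1-C3 drops to a single bond, and C7-C6 drops to a single bond. The product carries the trifluoromethyl group and the formyl group on ring carbons that are separated by C6.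

From these structures alone the forecaster reasoned toward a barrier, two lengths and a position of the transition state. The forecaster thought that the formyl group would pull electron density away from C6 and C7, and that C6 would be the most electrophilic carbon of the pair. The forecaster argued that the trifluoromethyl group on C3 should weaken the four-carbon chain as a source of electrons. The forecaster also judged that the placement of the two groups in the product would be the electronically poorer of the two possible arrangements. For both reasons the barrier was expected to lie somewhat above that of an unsubstituted chain with the same partner. On the lengths the forecaster pictured two opposing effects. Polarisation should close C3-C6 sooner, the forecaster reasoned, while the space taken by the trifluoromethyl group should keep that same bond long. The forecaster assumed that the two effects would roughly cancel, so that C3-C6 would be somewhat shorter than C5-C7. Both forming bonds were expected to be still long and the bonds of the chain only partly shifted, and the forecaster concluded that the transition state would be central.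

The geometry of the saddle point comes first. At the methylene end of partner A, the optimised structure has C5-C7 measuring 2.49 Å at the transition state; the forecast of 2.36 Å for C5-C7 came out 0.13 Å too short, which counts as a hit. At the carbon that bears the trifluoromethyl group, the same structure shows C3-C6 measuring 2.11 Å. For this second length, the forecast of 2.22 Å for C3-C6 came out 0.11 Å too long, which counts as a hit. At the far end of the path both are ordinary single bonds, with C5-C7 measuring 1.55 Å at the product end of the path and C3-C6 measuring 1.55 Å.

The next question is what the climb to this geometry costs. Throughout, energies are given in electronic energy at ωB97M-V/def2-TZVP//B3LYP-D3(BJ)/def2-SVP in the gas phase, unless something else is named, and a barrier is counted from the separated molecules. At the level of the geometry itself, the 18.7 kcal/mol of electronic energy to distort partner A, the 9.4 kcal/mol of electronic energy to distort partner B and the electronic interaction energy of -18.5 kcal/mol between them add up to the barrier of 9.6 kcal/mol in electronic energy above the separated molecules at B3LYP-D3(BJ)/def2-SVP in the gas phase. The single-point energy on that geometry yields a barrier in electronic energy above the separated molecules at ωB97M-V/def2-TZVP//B3LYP-D3(BJ)/def2-SVP in the gas phase that comes to 17.0 kcal/mol. On the height of the barrier, the blind forecast of 21.0 kcal/mol for the barrier in electronic energy above the separated molecules at ωB97M-V/def2-TZVP//B3LYP-D3(BJ)/def2-SVP in the gas phase came out 4.0 kcal/mol too high. The product side is reached with a reaction energy of -46.9 kcal/mol in electronic energy between the separate, relaxed molecules of the two sides at ωB97M-V/def2-TZVP//B3LYP-D3(BJ)/def2-SVP in the gas phase.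

What remains is how far the bonding has come at the saddle point. Here bond orders are Wiberg bond orders in the IAO basis and charges are IAO charges, at B3LYP-D3(BJ)/def2-SVP. Between the two partners, the bond order of C3-C6 at the transition state, 0.43, is larger than that of C5-C7, 0.24. Counted against the whole change of each bond, C5-C7 stands at 25% of its change in bond order at the transition state, and C3-C6 stands at 43% of its change in bond order. Within the chain of partner A the calculation finds C5-C9 with a bond order of 1.57, C1-C3 with a bond order of 1.43 and C9-C1 with a bond order of 1.36. Across the pair of new bonds, the two forming bonds have made 34% of their change in bond order on average. The blind forecast that the transition state would be central does not hold: this is an early transition state.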